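Two new bonds have to be made in `CC[C:9]#[N+:1][S-:5].CCC[C:7]#[N:3]>>CCC[c:7]1[s:5][n:1][c:9](CC)[n:3]1`: C9-N3 links the carbon bearing the ethyl group to the cyano nitrogen, and S5-C7 links the sulfur to the cyano carbon. On the left, S5 carries a formal negative charge and N1 a formal positive one. C9-N1 and N3-C7 are triple bonds on the left and ring bonds on the right. The product, `CCC[c:7]1[n:3][c:9](CC)[n:1][s:5]1`, is a five-membered ring. It carries a propyl group on C7 and an ethyl group on C9.

As drawn, from left to right, this step is a 1,3-dipolar cycloaddition of a nitrile sulfide to a cyano group.

Which structures do the energies belong to? The saddle point of this step and the minima on both sides were optimised at B3LYP-D3(BJ)/def2-SVP in gas phase, and every other level here is a single point on those structures. Two questions are open. How high is the barrier at each level, and how far apart do the levels stand?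

Unless the sentence names something else, read every energy as electronic energy at B3LYP-D3(BJ)/def2-SVP in the gas phase and every barrier as measured from the separated molecules. On its way to the ring, the pair of molecules has to pass a 3.7 kcal/mol barrier at B3LYP-D3(BJ)/def2-SVP in the gas phase, in electronic energy, above the separated molecules. A single point with another basis set gives a 4.5 kcal/mol barrier at B3LYP-D3(BJ)/6-31G(d)//B3LYP-D3(BJ)/def2-SVP in the gas phase, in electronic energy, above the separated molecules. A single point with another functional and another basis set gives an 8.5 kcal/mol barrier at M06-2X/6-311+G(d,p)//B3LYP-D3(BJ)/def2-SVP in the gas phase, in electronic energy, above the separated molecules.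

And the reaction energy, level by level? The ring closure comes out with a reaction energy of -50.7 kcal/mol at B3LYP-D3(BJ)/def2-SVP in the gas phase, in electronic energy, between the separate, relaxed molecules of the two sides. The single point with another basis set gives a reaction energy of -49.1 kcal/mol at B3LYP-D3(BJ)/6-31G(d)//B3LYP-D3(BJ)/def2-SVP in the gas phase, in electronic energy, between the separate, relaxed molecules of the two sides. The single point with another functional and another basis set gives a reaction energy of -47.7 kcal/mol at M06-2X/6-311+G(d,p)//B3LYP-D3(BJ)/def2-SVP in the gas phase, in electronic energy, between the separate, relaxed molecules of the two sides.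

How far does each single point stand from the level of the geometry? For the single point with another basis set, in electronic energy in the gas phase, the change from B3LYP-D3(BJ)/def2-SVP to B3LYP-D3(BJ)/6-31G(d)//B3LYP-D3(BJ)/def2-SVP moves the barrier, counted from the separated molecules, by 0.8 kcal/mol: the two values count as about the same. For the last single point, in electronic energy in the gas phase, the change from B3LYP-D3(BJ)/def2-SVP to M06-2X/6-311+G(d,p)//B3LYP-D3(BJ)/def2-SVP raises the barrier, counted from the separated molecules, by 4.8 kcal/mol.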